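`C=C/[CH:7]=[CH:3]\[CH:4]=[CH:6]/[CH2:5]C1CCC1>>C=C[CH2:7]/[CH:3]=[CH:4]\[CH:6]=[CH:5]\C1CCC1`

`C=C/[CH:7]=[CH:3]\[CH:4]=[CH:6]/[CH2:5]c1ccco1>>C=C[CH2:7]/[CH:3]=[CH:4]\[CH:6]=[CH:5]\c1ccco1`

The two reactions shown share their class: either one, taken from left to right as drawn, is a [1,5]-sigmatropic hydrogen shift.

Notes to self on this pair. Same in the cyclobutyl member and the 2-furyl member: an open chain of seven carbons with three double bonds on each side of the arrow, a vinyl unit on C7, and the reacting stretch C5, C6, C4, C3, C7 in that order along the chain. On the left-hand side C5 is the saturated carbon, holding H5 and one further hydrogen, and the chain has double bonds at C6-C4 and C3-C7. On the right-hand side C7 is the saturated carbon, now holding the former H5 and one further hydrogen. H5-C7 forms and H5-C5 breaks. C5-C6 and C4-C3 each rise to a double bond; C6-C4 and C3-C7 each drop to a single bond.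

The one group that changes is the group on C5. In the cyclobutyl member it is a four-carbon ring; in the 2-furyl member it is a five-membered ring with one oxygen, joined through the ring carbon next to that oxygen. On both sides of the arrow this group is bonded directly to C5, an atom whose bonds change, and it stands four bonds along the chain from C7.

The structures of reactants and products were optimised once, at B3LYP-D3(BJ)/def2-SVP, and their harmonic frequencies come from that level too; two reaction energies within 1.0 kcal/mol of each other are too close to call; otherwise the more negative one is named as the lower; for both members the reaction energy is taken between the reactant and the product, each at its lowest located minimum, right-hand side less left-hand side; the level B3LYP-D3(BJ)/def2-SVP and the gas phase are common to the four reaction energies; in the free energies the temperature is 298.15 K and each molecule is an ideal gas at 1 atm.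

Taken in electronic energy, the reaction energy is 4.9 kcal/mol in the cyclobutyl member's case and -1.7 kcal/mol in the 2-furyl member's; the 2-furyl member's reaction energy is the lower of the two, by 6.6 kcal/mol.

In free energy the reaction energy of the cyclobutyl member is 4.0 kcal/mol and that of the 2-furyl member -1.2 kcal/mol; the 2-furyl member's reaction energy is the lower of the two, by 5.2 kcal/mol.

On paper, the 2-furyl member's reaction forwards and the cyclobutyl member's backwards add up to an exchange, whose energy is the 2-furyl member's reaction energy less the cyclobutyl member's.

The step from electronic energy to free energy changes the reaction energy of the cyclobutyl member by -0.9 kcal/mol and that of the 2-furyl member by +0.5 kcal/mol; with its sign, the difference is -6.6 kcal/mol before and -5.2 kcal/mol after the change, 1.4 kcal/mol apart.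

In this class, where 206 pairs of 137 reactions are counted, the median shift of a reaction energy is 0.4 kcal/mol in size, the median change of a difference 0.4 kcal/mol; eight in ten differences change by 0.8 kcal/mol or less; of 120 pairs with a lower member in electronic energy, that member is still the lower in free energy in 101, the other one in none, and the call is too close in 19; this pair is one of the pairs counted for the class.

For a pair of the class that was not counted, carry the difference in electronic energy over unchanged; eight times out of ten the difference in free energy lies within 0.8 kcal/mol of that; the lower member stays the lower in 101 of 120 pairs that can be ranked; single reaction energies are shifted no more than differences in this class: 0.4 kcal/mol against 0.4 kcal/mol in the median; agreement between the two settings is counted; the accuracy of the harmonic treatment is a separate matter.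

Carried over unchanged, this pair's difference would be off by 1.4 kcal/mol, outside the 0.8 kcal/mol allowed; the 2-furyl member stays the lower member, in electronic energy and in free energy.

How often such an estimate holds was counted on some computed cases of the class; for further cases it may hold less often.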